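`C#C[C@]12O[C@H]3OC[C@H]4C(=O)O[C@H](C[C@@]4(C)[C@@H]1[C:6]3=[O:2])[C@]2(C)O.[RuH:3]<-1<-2<-3<-4<-5<-6([O]CC[NH:4]6C)<-[cH]6[c]1([cH]2[c]3([cH]5[c]46C)C)C`

The organic partner is a caged ketone: C6 carries O2 as its carbonyl and sits between an acetal carbon and a ring methine, and the frame also holds a lactone, an ethynyl group and a tertiary alcohol. Its carbonyl is the site the ruthenium complex works on, and no atom of the cage is tied to Ru3. Here is the step, ketone and ruthenium hydride side by side: `C#C[C@]12O[C@H]3OC[C@H]4C(=O)O[C@H](C[C@@]4(C)[C@@H]1[C:6]3=[O:2])[C@]2(C)O.[RuH:3]<-1<-2<-3<-4<-5<-6([O]CC[NH:4]6C)<-[cH]6[c]1([cH]2[c]3([cH]5[c]46C)C)C>>C#C[C@]12O[C@H]3OC[C@H]4C(=O)O[C@H](C[C@@]4(C)[C@@H]1[C@@H:6]3[OH:2])[C@]2(C)O.[Ru:3]<-1<-2<-3<-4<-56(<-[c]7(C)[cH]1[c]2([cH]3[c]5([cH]47)C)C)[O]CC[N:4]6C`. Arrows in the drawing mark ligand atoms that lend electrons to the metal, and neighbouring carbons with arrows are held side-on as one unit. What sits on the metal? At the start Ru3 carries mesitylene and an amino alkoxide, plus H3 as a hydride. The ligand nitrogen N4 bears H4 and a methyl group, and an ethylene link runs from N4 to the alkoxide oxygen, which is bound to Ru3, closing a chelate ring. H3 and C6 are the pair to watch for the hydride, H4 and O2 the pair for the proton. The change drawn is a transfer of two hydrogens, one from ruthenium and one from nitrogen, to a carbonyl group. As drawn, C6-H3 and O2-H4 form, and Ru3-H3 and N4-H4 break. OrbMol v2 (a neural network potential) supplied both geometries and energies. At the start and at the end the two molecules make up one complex. After the step, C6 is an alcohol carbon bearing the former H3, O2 bears the former H4, and N4 has lost H4 while staying on Ru3.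

The forecaster was given the structures, the type of step, the method and a remark on the start, and no number. The forecaster judged the ketone at C6 electron-poor, caged as it is and flanked by an acetal carbon with its oxygens, and it reasoned that ring strain would ease as C6 went from flat to tetrahedral. It therefore expected a strong hydride acceptor, a low barrier and an early saddle point. It took the metal fragment for a good donor, with electron-rich mesitylene and an alkoxide oxygen pushing density toward ruthenium as N4 gave up its proton. It reasoned that the acidic N4-H4 would hydrogen-bond to O2 beforehand, leaving the starting complex already organised and stabilised. It expected a concerted but asynchronous transfer, with H3 reaching C6 ahead of H4, and it pictured Ru3-H3 only modestly stretched and C6-H3 still long at the transition state. It added a little to its barrier for the cage, which limits approach to its open face, and for the methyl on the arene. It judged the step exothermic, as the activated carbonyl is consumed, strain is relieved and the new hydroxyl can hydrogen-bond to the nitrogen or the alkoxide oxygen.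

Now the calculation. OrbMol v2 approximates ωB97M-V/def2-TZVPD, and a small network trained at this level on like steps corrected its electronic energies. One caveat for these notes: zero-point energy is missing from the electronic energies, while a hydrogen moves in this step. Barriers are counted from the starting form, as gas-phase electronic energy. The calculation puts a barrier that comes to 13.5 kcal/mol on this step. The start is one located arrangement of the partners, in one conformer, which need not be the lowest. The step ends 7.4 kcal/mol below its start, which leaves a return barrier of 20.9 kcal/mol. Verdict on the energies: the guess for the barrier, 7.0 kcal/mol, ended up 6.5 kcal/mol too low, and the guess of -8.0 kcal/mol for the end minus the start came out 0.6 kcal/mol too low.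

How far along is each hydrogen at the transition state? At this saddle point the hydride is the atom that moves, and the proton stays on nitrogen. C6-H3 is 1.53 Å at the transition state, and Ru3-H3 is 1.74 Å at the saddle point. The guess of 1.58 Å for C6-H3 at the saddle point was 0.05 Å too long, and the forecast of 1.71 Å for Ru3-H3 at the saddle proved 0.03 Å too short. O2-H4 comes to 1.76 Å in the transition structure, while N4-H4 is 1.03 Å in the transition structure. At the saddle point O2-C6 comes to 1.25 Å, and Ru3-N4 is 2.15 Å in the transition structure. The angle Ru3-H3-C6 measures 143° at the saddle, and the angle N4-H4-O2 measures 148° in the transition structure. Gaps to keep in mind: no bond lengths are given for the start and the end, as too few were checked. A stop on the way, at an ion pair in which only the hydride has moved, is not ruled out by this method, and it would mean a second saddle point. Just this step of the cycle was calculated.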